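`C[N+:4](=[CH2:7])[N-:1]C(=O)C(F)(F)F.FC(F)(F)[C:8]#[CH:9]>>C[N:4]1[CH2:7][C:8](C(F)(F)F)=[CH:9][N:1]1C(=O)C(F)(F)F`

`C[N+:4](=[CH2:7])[N-:1]C(=O)C(F)(F)F.c1csc([C:8]#[CH:9])c1>>C[N:4]1[CH2:7][C:8](c2cccs2)=[CH:9][N:1]1C(=O)C(F)(F)F`

The pair shown is made of two reactions of a single class: each time, from left to right as drawn, a 1,3-dipolar cycloaddition of an azomethine imine to an alkyne.

The single change between the two: the group on C8, a trifluoromethyl group in the trifluoromethyl member and a 2-thienyl group in the 2-thienyl member. Left-hand side, both members: two separate molecules. One is the azomethine imine. Its N4 carries a methyl group and the positive formal charge and is double-bonded to the methylene carbon C7. N4 is also bonded to N1, which carries the negative formal charge and a trifluoroacetyl group. The other molecule is a terminal alkyne: C8 triple-bonded to C9, a hydrogen on C9, the varied group on C8. Right-hand side, both members: one neutral molecule built on a five-membered ring of N1, N4, C7, C8 and C9. Two bonds are new, C7-C8 and N1-C9. C7-N4 drops to a single bond, and C8-C9 drops to a double bond. Nothing breaks. The formal charges on N1 and N4 are gone. Now the spot to remember: the changed group sits directly on C8, an atom whose bonds change, on both sides. On the left C8 is an alkyne carbon; on the right it is a ring carbon, bonded to C7 and double-bonded to C9.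

One definition serves both members: right-hand side less left-hand side, taken between the separate, relaxed molecules of the two sides; gas phase and electronic energy are common to the four reaction energies; lower means further towards the negative; at 1.0 kcal/mol or less apart, two reaction energies are too close to call; at neither level is a structure relaxed again: reactants and products stand as optimised at B3LYP-D3(BJ)/def2-SVP. Taken at B3LYP-D3(BJ)/def2-SVP, the reaction energy is -68.3 kcal/mol in the trifluoromethyl member's case and -62.3 kcal/mol in the 2-thienyl member's; the two differ by 6.0 kcal/mol, with the trifluoromethyl member the lower. At ωB97M-V/def2-TZVP the trifluoromethyl member shows a reaction energy of -65.8 kcal/mol, the 2-thienyl member one of -59.4 kcal/mol: the trifluoromethyl member is lower in reaction energy by 6.4 kcal/mol. On paper, the 2-thienyl member's reaction forwards and the trifluoromethyl member's backwards add up to an exchange, whose energy is the 2-thienyl member's reaction energy less the trifluoromethyl member's. The trifluoromethyl member's reaction energy shifts by +2.5 kcal/mol between B3LYP-D3(BJ)/def2-SVP and ωB97M-V/def2-TZVP; the 2-thienyl member's shifts by +2.9 kcal/mol; the difference between the two changes by 0.4 kcal/mol, from +6.0 kcal/mol to +6.4 kcal/mol. From 257 reactions of this class 263 pairs were formed and counted: signs aside, the median is 1.8 kcal/mol for a reaction energy's shift and 0.5 kcal/mol for a difference's change, and 0.9 kcal/mol bounds the change in eight pairs out of ten; of 197 pairs with a lower member at B3LYP-D3(BJ)/def2-SVP, that member is still the lower at ωB97M-V/def2-TZVP in 190, the other one in none, and the call is too close in 7; this pair is one of the pairs counted for the class. If a pair is a new one of this class, carry the difference at B3LYP-D3(BJ)/def2-SVP over unchanged; eight times out of ten the difference at ωB97M-V/def2-TZVP lies within 0.9 kcal/mol of that; in 190 of the 197 ranked pairs the lower member stays the same; single reaction energies are shifted at least twice as much, 1.8 kcal/mol against 0.5 kcal/mol in the median; the 0.9 kcal/mol reflects how the differences scatter, not how accurate either level is. In this pair the difference changes by 0.4 kcal/mol, within the rule's 0.9 kcal/mol; at B3LYP-D3(BJ)/def2-SVP as at ωB97M-V/def2-TZVP, the lower reaction energy belongs to the trifluoromethyl member.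

How often such an estimate holds was counted on some computed cases of the class; for further cases it may hold less often.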